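Which bonds does the step `C[CH:5]=[N+:8]=[N-:3].C[C:6]#[C:9]c1cccnc1>>C[C@@H:5]1[N:8]=[N:3][C:9](c2cccnc2)=[C:6]1C` make and break among C5, C6, N3 and C9, and what stands at those atoms?

As drawn, from left to right, this step is a 1,3-dipolar cycloaddition of a diazo compound to an alkyne.

C5-C6 and N3-C9 are the new bonds on the product side, and no bond between the labelled atoms is gone. C5-N8 drops to a single bond. C6-C9, a triple bond in the alkyne, stands as a double bond in the product. On the left, the diazo compound is a chain of C5, N8 and N3, with a formal positive charge on N8 and a formal negative charge on N3; C5 bears one hydrogen and a methyl group. The alkyne carries a methyl group on C6 and a pyridine ring on C9, with one ring carbon between the point of attachment and the ring nitrogen. On the right stands one neutral molecule, a ring of five atoms: three carbons and two nitrogens. Neither N8 nor N3 bears a substituent or a formal charge. C5 is a stereocentre as drawn, holding hydrogen, the methyl group, N8 and C6.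

Electronic energies in the gas phase are used throughout; a reaction energy is the difference between the separate, relaxed molecules of the two sides; only the level of the energy changes: the geometries are those of B3LYP-D3(BJ)/def2-SVP. For this step the calculation gives a reaction energy of -54.5 kcal/mol at B3LYP-D3(BJ)/def2-SVP and of -49.5 kcal/mol at B3LYP-D3(BJ)/def2-TZVP; that is a shift of +5.0 kcal/mol. For this class (479 counted steps), the median shift is +5.4 kcal/mol and eight of ten fall between +4.5 kcal/mol and +7.5 kcal/mol; this step, one of those counted, lies inside that span. On a further step of the class, the class's rule gives its reaction energy at B3LYP-D3(BJ)/def2-TZVP as the one at B3LYP-D3(BJ)/def2-SVP plus 5.4 kcal/mol; the margin is 2.1 kcal/mol (how far the span above reaches from its median); the margin tells how well the one level can stand in for the other in this class, not how accurate either is. This step by the rule: -54.5 kcal/mol plus 5.4 kcal/mol comes to -49.1 kcal/mol; the calculation at B3LYP-D3(BJ)/def2-TZVP has -49.5 kcal/mol; 0.4 kcal/mol apart, inside the margin. This step's reaction energy is better taken from ωB97M-V/def2-TZVP, which on the same geometries gives -57.8 kcal/mol.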